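`C=CC[N+:8](=[CH2:1])[O-:7].N#C/[CH:5]=[CH:3]\C#N>>C=CC[N:8]1[CH2:1][C@@H:5](C#N)[C@@H:3](C#N)[O:7]1`

`CC[N+:8](=[CH2:1])[O-:7].N#C/[CH:5]=[CH:3]\C#N>>CC[N:8]1[CH2:1][C@H:5](C#N)[C@H:3](C#N)[O:7]1`

Each of the two reactions drawn here, read from left to right, is a 1,3-dipolar cycloaddition of a nitrone to an alkene.

The single change between the two structures is the group on N8: the allyl member carries an allyl group there, a three-carbon chain ending in a carbon-carbon double bond, and the ethyl member carries a saturated ethyl group. In each member the reactant on the left is a nitrone: N8 bears a formal positive charge, is double-bonded to the methylene carbon C1 and single-bonded to O7, which bears a formal negative charge. The partner, the same in both members, is an alkene with the double bond C5-C3; each of these two carbons bears one cyano group, and the two cyano groups stand on the same side of the double bond. In both members two bonds form, C1-C5 and O7-C3, and as drawn no bond breaks. C1-N8 drops to a single bond, and C5-C3 drops to a single bond. The changed group sits on N8, an atom that forms no new bond and is directly joined to C1 and O7, the two nitrone atoms that do. The double bond of the allyl group stays as drawn. Each product is a neutral isoxazolidine, a saturated ring of five atoms running N8, C1, C5, C3, O7, with cyano groups on C5 and C3 and the allyl or ethyl group on N8.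

The numbers compared are electronic energies at B3LYP-D3(BJ)/def2-SVP; the two barriers have one kind of zero: the separated molecules; no structure is optimised anew in the solvent model: the geometries are the gas-phase ones; two barriers that lie 1.0 kcal/mol or less apart count as too close to call. Each member's transition state is the exo one; the endo paths are not compared here. In the gas phase one finds a barrier of 2.2 kcal/mol for the allyl member and of 3.6 kcal/mol for the ethyl member; the allyl member's is the lower by 1.4 kcal/mol. In a conductor-like polarizable continuum model of acetonitrile, the allyl member has a barrier of 2.5 kcal/mol and the ethyl member one of 3.5 kcal/mol: 1.0 kcal/mol apart, and so too close to call. With the change of medium the allyl member's barrier moves by +0.3 kcal/mol and the ethyl member's by -0.1 kcal/mol; the gap between the two, counted as the ethyl member's barrier less the allyl member's, changes from +1.4 kcal/mol to +1.0 kcal/mol, by 0.4 kcal/mol. For the 161 pairs counted in this class, which 208 reactions make up, barriers move by 2.9 kcal/mol in the median, gaps by 0.4 kcal/mol, each taken without its sign; in eight of ten pairs the gap moves by 1.0 kcal/mol at most; 97 of the pairs have a gap that is called in the gas phase: in the conductor-like model of acetonitrile the order is kept in 78 of these, turned round in 2 and too close to call in 17; this pair is one of those counted. If a further pair of this class is in question, take the gap in the gas phase as the estimate of the gap in the conductor-like model of acetonitrile, usually to within 1.0 kcal/mol; against a gap's 0.4 kcal/mol, a barrier's own median move is 2.9 kcal/mol: twice as much or more; the 1.0 kcal/mol comes from the spread of the gaps' moves and holds nothing of the error of the continuum model. The gap of this pair moves by 0.4 kcal/mol, which lies within the 1.0 kcal/mol of eight in ten; the pair's order, called in the gas phase, comes too close to call in the conductor-like model of acetonitrile.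

How often such an estimate holds was counted on some computed cases of the class; for further cases it may hold less often.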